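Which bonds have to be made and broken here, and between which atoms? Read them off the step as drawn: `[N-:4]=[N+:1]=[O:5].CC(C)(C)O[C:6]1=[CH:3]CCC1>>CC(C)(C)O[C@@:6]12CCC[C@@H:3]1[O:5][N:1]=[N:4]2`. The step drawn here, read from left to right, is a 1,3-dipolar cycloaddition of nitrous oxide to an alkene. Two bonds form, O5-C3 and N4-C6, and you draw no bond as cleaved outright. C3-C6 drops to a single bond, and O5-N1 drops to a single bond. What are the partners? Nitrous oxide, `[N-:4]=[N+:1]=[O:5]`, is a chain of three atoms, N4, N1 and O5, with a formal plus charge on the middle atom N1 and a formal minus charge on the terminal atom N4. It meets the alkene `CC(C)(C)O[C:6]1=[CH:3]CCC1`, a cyclopentene with its ring double bond between C6 and C3. C6 carries a tert-butoxy group through that group's oxygen, and C3 carries one hydrogen. At the saddle point the reacting atoms form a ring of five atoms. What is new in the product, `CC(C)(C)O[C@@:6]12CCC[C@@H:3]1[O:5][N:1]=[N:4]2`? A five-membered ring of O5, N1, N4, C6 and C3 is fused to the carbocycle, and no formal charge remains. C6 now bears N4 and the tert-butoxy group; C3 bears O5 and its hydrogen. Measured from the separated molecules, the two barriers share one level, B3LYP-D3(BJ)/def2-SVP, which also gave geometries and harmonic frequencies; each gas counts as ideal, 1 atm, 298.15 K; in this class two molecules meet at the saddle point. The Gibbs free energy of activation is the electronic barrier plus the changes in zero-point energy and thermal enthalpy, plus the entropy term, which is minus the temperature times the change in entropy. This step shows 24.3 kcal/mol as electronic barrier and 37.0 kcal/mol in free energy, hence a correction of +12.7 kcal/mol. By itself the entropy term is +12.8 kcal/mol: two molecules that moved freely are one unit at the saddle point, and that motion is now vibration. With 284 of the class's steps counted the median correction is +12.1 kcal/mol; four in five range from +11.7 kcal/mol to +12.7 kcal/mol; the step told here lies at the upper end of that range. A margin of 0.6 kcal/mol around the electronic barrier plus 12.1 kcal/mol took in at least four in five of these steps: keep it for a further step. The rule's answer for this step is 36.4 kcal/mol, the calculated barrier 37.0 kcal/mol; they part by 0.6 kcal/mol: inside the margin.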